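`[CH2:1]=[CH:4][CH:2]=[CH2:9].CN(C)C(=O)[CH:5]=[CH2:8]`

Each reaction pairs `C=CC=C` with an ethylene that carries one group on C5: a dimethylcarbamoyl group in `[CH2:8]=[CH:5]C(=O)N(C)C`, a nitro group in `[CH2:8]=[CH:5][N+](=O)[O-]`. C8, the other alkene carbon, is a bare methylene end in both. Nothing else differs between the two.

Which bonds must change? For the first pair the labelled reaction is `[CH2:1]=[CH:4][CH:2]=[CH2:9].CN(C)C(=O)[CH:5]=[CH2:8]>>CN(C)C(=O)[C@H:5]1[CH2:9][CH:2]=[CH:4][CH2:1][CH2:8]1`, and the second runs on the same atom labels. C1-C8 and C9-C5 form, so a ring of six closes. C8-C5, C1-C4 and C2-C9 drop to single bonds, and C4-C2 rises to a double bond. The varied group therefore stands directly on an atom that gains a bond.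

What should such a group do to the barrier? The forecaster reasoned that the barrier would depend on how strongly the group pulls electron density out of the C5-C8 double bond. It reasoned that the nitro group would be about the strongest neutral acceptor available. It thought that the nitrogen lone pair of the dimethylcarbamoyl group would push electron density back into the carbonyl and blunt its pull on the alkene. The forecaster expected the nitro member to have the lower barrier, by a gap typical of the step from a weak carbonyl activator to a strong nitro activator.

Barriers are counted from the separated molecules; unless something else is named they are given in electronic energy, in the gas phase, at ωB97M-V/def2-TZVP//B3LYP-D3(BJ)/def2-SVP. On the order of the two members, the blind forecast that the nitro member would have the lower barrier holds: the barrier in electronic energy above the separated molecules at ωB97M-V/def2-TZVP//B3LYP-D3(BJ)/def2-SVP in the gas phase for the nitro member, 15.1 kcal/mol, is lower than that for the dimethylcarbamoyl member, 17.0 kcal/mol. The blind forecast of 6.0 kcal/mol for the gap by which the nitro member would lie below the other, both barriers taken in electronic energy above the separated molecules at ωB97M-V/def2-TZVP//B3LYP-D3(BJ)/def2-SVP in the gas phase, came out 4.1 kcal/mol too large. Going from one member to the other in the calculation, the barrier in electronic energy above the separated molecules at ωB97M-V/def2-TZVP//B3LYP-D3(BJ)/def2-SVP in the gas phase of the nitro member lies 1.9 kcal/mol below that of the dimethylcarbamoyl member.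

What do the two transition states look like? The dimethylcarbamoyl member has an endo transition state with its amide carbonyl s-cis to the C5-C8 double bond and its reacting atoms in a ring of six. The nitro member has an endo transition state, again with a ring of six.

How far has each forming bond come there? By bond order is meant the Wiberg bond order in the IAO basis, at B3LYP-D3(BJ)/def2-SVP. The group stands on C5. The bond to ask about is thus C9-C5, and then C1-C8. The two members are about the same in the mean share of their change in bond order that the two forming bonds have made, the share of its change in bond order that C1-C8 has made, the share of its change in bond order that C9-C5 has made and the synchronicity, all at the transition state. Within one member the two bonds can be set against each other: at the transition state of the nitro member, C9-C5 is less advanced than C1-C8.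

Where on the path do these saddle points stand? In the calculation, the transition state is early in both members.

Where does the step end? Each member closes to a six-membered ring bearing its group on C5, `CN(C)C(=O)[C@H]1CC=CCC1` in one case and `O=[N+]([O-])[C@H]1CC=CCC1` in the other. For these two endpoints, the reaction energy in electronic energy between the separate, relaxed molecules of the two sides at ωB97M-V/def2-TZVP//B3LYP-D3(BJ)/def2-SVP in the gas phase for the nitro member, -50.6 kcal/mol, is lower than that for the dimethylcarbamoyl member, -47.3 kcal/mol.

One more pair of barriers comes from the method that supplied the geometries: the barrier in electronic energy above the separated molecules at B3LYP-D3(BJ)/def2-SVP in the gas phase for the dimethylcarbamoyl member, 10.3 kcal/mol, is higher than that for the nitro member, 8.2 kcal/mol.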